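The reactant `C/[C:2]([O:8][CH3:1])=[N:9]\C=O` is built around the carbon C2. This carbon bears a methyl group, a methoxy group through O8, and a double bond to N9. The methyl carbon of the methoxy group is C1. The nitrogen N9 carries a formyl group as its only other substituent. In the product `C[C:2](=[O:8])[N:9](C=O)[CH3:1]` the same methyl carbon sits on nitrogen, and C2 is a carbonyl carbon. Setting the two drawings side by side gives the list of changes. C1-O8 breaks and C1-N9 forms. N9-C2 drops to a single bond, and C2-O8 rises to a double bond. The reacting atoms C1, O8, C2 and N9 make up a ring of four atoms at the transition state, so the methyl group is held between two atoms that are both bonded to C2.

What would one expect of such a step from the structures alone? The forecaster reasoned that the nitrogen must approach the methyl carbon from the same side from which the oxygen leaves. It reasoned that the methyl carbon could therefore not invert as in an ordinary displacement at a saturated carbon, and that this should be costly. The forecaster argued that the formyl group draws the nitrogen lone pair toward its carbonyl, which should make the nitrogen a weaker nucleophile. On both counts the barrier was expected to be high. The forecaster judged the product to be clearly the more stable side. From this drive it inferred that the new bond to nitrogen should still be long at the saddle point, while the bond to oxygen would be stretched from a short beginning. The forecaster concluded that the oxygen bond would have given up a greater share of its bond order than the nitrogen bond had taken up.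

The geometry of the saddle point comes next. In the reactant the calculation gives a C1-O8 distance of 1.45 Å in the reactant as the data set optimised it, and for the new bond it gives a C1-N9 distance of 1.47 Å in the product as the data set optimised it. Between these two pictures the calculation places C1-O8 at 2.09 Å and C1-N9 at 2.17 Å at the transition state. On the breaking bond: the forecast of 1.90 Å for C1-O8 was 0.19 Å too short. On the forming bond: the forecast of 2.05 Å for C1-N9 was 0.12 Å too short, which counts as a hit.

Distances alone do not say how far a bond has changed, and bond orders are the tool for that question; bond orders are Wiberg bond orders in the IAO basis and charges are IAO charges, at B3LYP-D3(BJ)/def2-SVP on the data set's geometries. The methyl carbon shows a C1-O8 bond order of 0.40 at the transition state and a C1-N9 bond order of 0.41. On how far each has come: C1-O8 has made 58% of its change in bond order, and C1-N9 has made 42% of its change in bond order. On the two changing bonds: the blind forecast that C1-O8 would be further along than C1-N9 at the transition state holds: at the transition state, C1-N9 is less advanced than C1-O8. The backbone of the ring shows an N9-C2 bond order of 1.38 at the transition state and a C2-O8 bond order of 1.47. On the position of the transition state: on average the two forming and breaking bonds stand at 50% of their change in bond order, and the saddle point is central.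

Where does the charge sit while the methyl group is held between its two partners? For the oxygen the calculation gives a charge of -0.30 e on O8 in the reactant as the data set optimised it and a charge of -0.41 e on O8 at the transition state. For the nitrogen it gives a charge of -0.39 e on N9 in the reactant as the data set optimised it and a charge of -0.33 e on N9 at the transition state.

How high is the climb? For the energies, the level is B97-D3/def2-mSVP in the gas phase and the energies are given in electronic energy with zero-point energy, unless something else is named; a barrier is counted from the reactant as the data set optimised it. Bond orders, charges and any energy named at B3LYP-D3(BJ)/def2-SVP are ours, on the geometries of the data set of Grambow, Pattanaik and Green; the energies at B97-D3/def2-mSVP are that set's own; it checked that the motion of the imaginary mode fits the bonds that change, and it reports no path followed down from the saddle point. The data set lists this step in the opposite direction: the side told here as the reactant is the one that it lists as the product, and the barrier told here is counted from the data set's own energies of the saddle point and of that side. The calculation gives a 41.0 kcal/mol barrier in electronic energy with zero-point energy at B97-D3/def2-mSVP in the gas phase (above the reactant as the data set optimised it). On the barrier: the blind forecast of 46.0 kcal/mol for the barrier in electronic energy with zero-point energy at B97-D3/def2-mSVP in the gas phase (above the reactant as the data set optimised it) was 5.0 kcal/mol too high. Comparing the two sides, the calculation gives a reaction energy of -20.2 kcal/mol in electronic energy with zero-point energy at B97-D3/def2-mSVP in the gas phase (between the two sides as the data set optimised them). For the way back from the product the calculation gives a reverse barrier of 61.2 kcal/mol in electronic energy with zero-point energy at B97-D3/def2-mSVP in the gas phase (above the product as the data set optimised it).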